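`C=[CH:5][O:6][NH:3][C:8](C)=O`

N3-C5 to make, C5-O6 to break, in this reaction: `C=[CH:5][O:6][NH:3][C:8](C)=O>>C=[CH:5][N@@H+:3]([O-:6])[C:8](C)=O`. A class here gathers steps in which the same bonds change; in this step a carbon-nitrogen bond forms and a carbon-oxygen bond breaks; its fellow members are steps that start from one molecule, from two public data sets, recomputed here. Membership goes by the changing bonds and by which of them share an atom, not by what else the molecule bears; the largest member has 10 non-hydrogen atoms.

The starting molecule is an open chain with no ring anywhere in it. At one end stands an acetyl group, whose carbonyl carbon C8 carries a methyl group and a doubly bonded oxygen and is joined to N3. N3 bears one hydrogen and is joined to O6. O6 carries a vinyl group through C5, the inner carbon of that group, which bears one hydrogen and a double bond to a terminal methylene. C5 and N3 are both bonded to O6 in this molecule, and they have no bond to each other. Neither atom carries a formal charge here.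

The product holds the new bond N3-C5, which places the vinyl group on nitrogen. N3 now bears four different groups, namely hydrogen, vinyl, acetyl and O6, and is drawn as a stereocentre with a formal positive charge. O6 is bonded to N3 alone and is drawn with a formal negative charge.

B3LYP-D3(BJ)/def2-SVP, gas phase, for energies, geometries and harmonic frequencies alike; in this class one molecule passes through the saddle point, and both barriers count from the minimum at the reactant end of the path. The zero-point energy is the vibrational energy left at absolute zero; the saddle point's share less the starting point's is added to the electronic barrier. In electronic energy the barrier is 63.6 kcal/mol, with zero-point energy 61.9 kcal/mol: this step's correction comes to -1.7 kcal/mol. Counted over 111 of the class's steps, the correction has a median of -1.9 kcal/mol; the middle four fifths reach from -2.2 kcal/mol to -1.4 kcal/mol; the step told here lies inside that range. On a further step of the class take 1.9 kcal/mol off the electronic barrier and keep a margin of 0.5 kcal/mol: that held in at least four of five counted steps. Here: 61.7 kcal/mol with the median correction, 61.9 kcal/mol by the calculation: 0.2 kcal/mol apart, inside the margin.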